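`C[C:8]#[N+:5][O-:4].O=[N+]([O-])c1ccc([N:6]=[C:9]=O)cc1`

Five atoms make up the ring I have to watch: O4, N5, C8, C9 and N6. I write the step out as drawn: `C[C:8]#[N+:5][O-:4].O=[N+]([O-])c1ccc([N:6]=[C:9]=O)cc1>>C[c:8]1[n:5][o:4][n:6](-c2ccc([N+](=O)[O-])cc2)[c:9]1=O`. As drawn, from left to right, this step is a 1,3-dipolar cycloaddition of a nitrile oxide to an isocyanate. This way round at the carbon-nitrogen double bond is one of several ways in which these two partners could add: at either double bond of the isocyanate group, and either way round at each; calculation alone does not settle which way such partners take in an experiment.

I sort the atoms. Partner A is `C[C:8]#[N+:5][O-:4]`, which bears O4, N5 and C8, and partner B is `O=[C:9]=[N:6]c1ccc([N+](=O)[O-])cc1`, which bears N6 and C9. In partner A, C8 carries a methyl group and a triple bond to N5. N5 carries a formal plus charge, and O4 a formal minus charge. In partner B, C9 is the carbon of the isocyanate group. It is double-bonded to N6 and to its own oxygen. N6 carries an aryl ring with a nitro group para to it.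

Two bonds have to form: C8-C9 and O4-N6. C8 and O4 stand at the two ends of a three-atom chain, and C9 and N6 are directly bonded neighbours. Joining them closes the ring. No drawn bond has to break. I put my questions down. Does the ring close in one stage, or does an intermediate stand on the way? Which new bond has come further at the transition state? Which partner gives electrons? What does the bending cost?

I start with the intermediate. The path runs in one stage. Now I go to the transition state. The optimised structure has lengths of 1.75 Å for C8-C9 and 2.38 Å for O4-N6 at the transition state. In the product, the ring has C8-C9 measuring 1.48 Å at the product end of the path and O4-N6 measuring 1.39 Å.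

Lengths alone leave me short of a measure of progress, so I turn to bond orders. By bond order is meant the Wiberg bond order in the IAO basis, by charge the IAO charge, at B3LYP-D3(BJ)/def2-SVP. The transition state carries C8-C9 with a bond order of 0.60 at the transition state and O4-N6 with a bond order of 0.17. C8-C9 has made 59% of its change in bond order, and O4-N6 has made 17% of its change in bond order. Along the path O4-N6 lags behind C8-C9. On average the two forming bonds stand at 38% of their change in bond order at the transition state, and this is an early transition state. The three bonds already present in the partners stand at the transition state as N5-O4 with a bond order of 1.56 at the transition state, C8-N5 with a bond order of 1.88 and C9-N6 with a bond order of 1.56. The motion across the saddle has a single imaginary frequency of 424i cm-1, and of the stretching of the two forming bonds in the imaginary mode, C8-C9 makes up 80%.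

Next, the electrons. Partner A has given up 0.25 e of charge at the transition state, and partner B has taken up 0.25 e of charge at the transition state. On the orbital side, the gap from the HOMO of partner B to the LUMO of partner A at B3LYP-D3(BJ)/def2-SVP, 8.2 eV, is larger than the gap from the HOMO of partner A to the LUMO of partner B at B3LYP-D3(BJ)/def2-SVP, 4.1 eV.

How high is the climb? Unless something else is named, an energy here is an electronic energy at ωB97M-V/def2-TZVP on geometries from B3LYP-D3(BJ)/def2-SVP in the gas phase and a barrier is counted from the complex of the two partners. The calculation gives a barrier that comes to 40.0 kcal/mol above the complex of the two partners, in electronic energy at ωB97M-V/def2-TZVP//B3LYP-D3(BJ)/def2-SVP in the gas phase.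

I still owe the cost of bending. The electronic distortion energy of partner A at B3LYP-D3(BJ)/def2-SVP in the gas phase, 23.0 kcal/mol, is smaller than that of partner B, 31.9 kcal/mol. The two bent partners have an electronic interaction energy of -28.1 kcal/mol between the two distorted partners at the transition state at B3LYP-D3(BJ)/def2-SVP in the gas phase.

Where does the step end? The path closes with a reaction energy of -7.8 kcal/mol between the minima at the two ends of the path, in electronic energy at ωB97M-V/def2-TZVP//B3LYP-D3(BJ)/def2-SVP in the gas phase.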